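The forecaster saw the structures, the bonds that change, the level and the medium, and it saw no number of the calculation. The structures are these: `C[S:8]CC1CC1.CO[CH2:2][Br:9]>>CO[CH2:2][S@@+:8](C)CC1CC1.[Br-:9]`. The S8-C2 bond forms and the C2-Br9 bond breaks.

As drawn, from left to right, this step is a bimolecular alkylation of a sulfide by an alkyl halide to a sulfonium salt.

Partner A is `C[S:8]CC1CC1`, which bears S8, and partner B is `CO[CH2:2][Br:9]`, which bears C2 and Br9. In partner A, S8 carries a methyl group and a cyclopropylmethyl group. In partner B, C2 carries Br9 and an oxygen, and that oxygen bears a methyl group. On the right of the arrow, S8 has three carbon neighbours and a formal positive charge, and Br9 stands alone as a bromide anion.

What can be reasoned from that much? The forecaster reasoned that the oxygen next to C2 could donate a lone pair to that carbon as the bromine departs. It reasoned that this help would make the step fast. The forecaster expected the carbon-bromine bond to stretch far while the sulfur would still stand at a long distance. The forecaster expected the polar medium to stabilise the charge that separates in this step, and it reasoned that the barrier from the neutral complex should be lowered by that. The forecaster expected both changing bonds to be long at the saddle point, and it concluded that the transition state would be central.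

Four items now need a number: two lengths, the place of the saddle point on the path, and the barrier. A sceptic starts with the geometry, which can be checked before any energy is trusted. Is there a single saddle point between the two ends? The calculation locates one with a single imaginary frequency of 168i cm-1, and along the path the bonds change in one stage.

How far has the breaking bond stretched? The optimised structures have a C2-Br9 distance of 2.07 Å at the reactant end of the path and a C2-Br9 distance of 2.73 Å at the transition state. The forecast of 2.60 Å for C2-Br9 was 0.13 Å too short, which counts as a hit.

And the forming bond, what separates its two atoms at the saddle point? The same structure has an S8-C2 distance of 2.72 Å. The forecast of 2.50 Å for S8-C2 was 0.22 Å too short. The far end of the path supplies the reference, an S8-C2 distance of 1.90 Å at the product end of the path.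

A distance alone leaves open how much bond remains, and that has to be asked separately. The charges are IAO charges and the bond orders are of Wiberg's kind, in the IAO basis, at B3LYP-D3(BJ)/ma-def2-SVP (with p functions on hydrogen). The saddle point carries a bond order of 0.23 for S8-C2 at the transition state and a bond order of 0.28 for C2-Br9. Set against the ends of the path, S8-C2 has covered 25% of the way to its product bond order, and C2-Br9 has covered 67% of the way to its product bond order. The two forming and breaking bonds have made 46% of their change in bond order on average, with a synchronicity of 0.54 at the transition state. The motion across the saddle can be asked as well: S8-C2 makes up 54% of the stretching of the two forming and breaking bonds in the imaginary mode, and C2-Br9 makes up 46% of the stretching of the two forming and breaking bonds in the imaginary mode.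

Where, then, does the saddle point stand on the path? The blind forecast that the transition state would be central holds: the saddle point is central.

What happens to the charge on the way there? The bromine has Br9 with a charge of -0.25 e at the reactant end of the path and Br9 with a charge of -0.77 e at the transition state. The carbon under attack has C2 with a charge of -0.03 e at the reactant end of the path and C2 with a charge of 0.09 e at the transition state. The sulfur has S8 with a charge of 0.03 e at the reactant end of the path and S8 with a charge of 0.15 e at the transition state. Between the molecules, partner A has given up 0.19 e of charge at the transition state, and partner B has taken up 0.19 e of charge at the transition state.

What remains is the price of reaching this point. What follows is free energy (low modes after Grimme, 1 M) at ωB97M-V/def2-TZVP on geometries from B3LYP-D3(BJ)/ma-def2-SVP (with p functions on hydrogen) in a conductor-like polarizable continuum model of acetonitrile wherever nothing else is named, with each barrier counted from the complex of the two partners; the geometries were optimised in that medium too.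

Which partner pays for the change of shape? The electronic distortion energy of partner A at B3LYP-D3(BJ)/ma-def2-SVP (with p functions on hydrogen) in a conductor-like polarizable continuum model of acetonitrile, 0.2 kcal/mol, is smaller than that of partner B, 10.8 kcal/mol. Against that distortion stands an electronic interaction energy of -8.8 kcal/mol between the two distorted partners at the transition state at B3LYP-D3(BJ)/ma-def2-SVP (with p functions on hydrogen) in a conductor-like polarizable continuum model of acetonitrile.

How do the two ends of the path compare? They are linked by a reaction energy in free energy (low modes after Grimme, 1 M) between the minima at the two ends of the path at ωB97M-V/def2-TZVP//B3LYP-D3(BJ)/ma-def2-SVP (with p functions on hydrogen) in a conductor-like polarizable continuum model of acetonitrile that comes to -4.6 kcal/mol.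

Next comes a 2.3 kcal/mol barrier in electronic energy above the separated molecules at B3LYP-D3(BJ)/ma-def2-SVP (with p functions on hydrogen) in a conductor-like polarizable continuum model of acetonitrile.

The height that the whole question was about remains, and the calculation arrives at a 10.3 kcal/mol barrier in free energy (low modes after Grimme, 1 M) above the complex of the two partners at ωB97M-V/def2-TZVP//B3LYP-D3(BJ)/ma-def2-SVP (with p functions on hydrogen) in a conductor-like polarizable continuum model of acetonitrile. The blind forecast of 13.0 kcal/mol for the barrier in free energy (low modes after Grimme, 1 M) above the complex of the two partners at ωB97M-V/def2-TZVP//B3LYP-D3(BJ)/ma-def2-SVP (with p functions on hydrogen) in a conductor-like polarizable continuum model of acetonitrile was 2.7 kcal/mol too high.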